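How high is the barrier of the step `C1CO[B:9]([CH2:6][CH:1]=[CH2:5])O1.c1csc([CH:2]=[O:7])c1>>c1csc([C@H:2]([CH2:5][CH:1]=[CH2:6])[O:7][B:9]2OCCO2)c1`, how long are its changing bonds at the transition state, and where on the path does that transition state stand? The forecaster could see the structures, the bonds that change, the level and the medium, and it could see no number of the calculation. The step drawn here, read from left to right, is an allylboration of an aldehyde. Partner A is `[CH2:5]=[CH:1][CH2:6][B:9]1OCCO1`, which bears C1, C5, C6 and B9, and partner B is `[O:7]=[CH:2]c1cccs1`, which bears C2 and O7.

The structures give the following. In partner A, B9 carries C6 and two oxygens, and these oxygens belong to a five-membered ring. C6 is joined to C1, and C1 carries a double bond to the end carbon C5. In partner B, C2 carries a double bond to O7 and is joined to a thiophene ring. As drawn, C5-C2 forms, B9-O7 forms and C6-B9 breaks. C1-C6 rises to a double bond, and C5-C1 and O7-C2 each drop to a single bond. The atoms B9, O7, C2, C5, C1 and C6 make up the ring of six atoms in which these changes take place.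

The forecaster reasoned that the two ring oxygens would donate into the empty boron orbital and damp its Lewis acidity. It thought that this would be the main thing keeping the barrier from being very low. The small diol ring on boron should help a little. It expected the thiophene ring to conjugate with the carbonyl group and to make C2 somewhat less electrophilic than an aliphatic aldehyde carbon, so the barrier should be a touch higher than for a simple alkanal. The unsubstituted carbon chain should add no extra cost. The forecaster judged these effects to set the height of the barrier above the separated molecules.

For the geometry, the forecaster expected C5-C2 to be still long at the transition state, since the new bond should form late in the coordinate. C6-B9 should stretch only modestly from its normal value, because the shifting double bond would compensate for the breaking. The forecaster expected the boron-oxygen contact to be strongly formed and the carbon-carbon bond to be only partly formed. It concluded that the transition state would be central rather than clearly early or late.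

In the calculation the six atoms of the ring lie roughly as in the chair form of cyclohexane at the saddle point. The new carbon-carbon contact shows C5-C2 measuring 2.19 Å at the transition state, on its way to C5-C2 measuring 1.55 Å at the product end of the path. The blind forecast of 2.25 Å for C5-C2 at the transition state is 0.06 Å longer than the calculated value and counts as a hit. The path takes the boron-carbon bond from C6-B9 measuring 1.58 Å at the reactant end of the path to C6-B9 measuring 1.76 Å at the transition state. The forecast of 1.78 Å for C6-B9 is 0.02 Å longer than the calculated value and counts as a hit. The boron-oxygen bond stands at B9-O7 measuring 1.51 Å, and the product has B9-O7 measuring 1.35 Å at the product end of the path.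

Where does this saddle point stand on the path? Charges are IAO charges and bond orders are Wiberg bond orders in the IAO basis, at B3LYP-D3(BJ)/def2-SVP. Of the three drawn changes, the path runs in one stage. Between the two new bonds, the bond order of C5-C2 at the transition state, 0.35, is smaller than that of B9-O7, 0.76. In terms of progress, C5-C2 has made 36% of its change in bond order at the transition state, and C6-B9 has made 34% of its change in bond order. For the bond at oxygen, B9-O7 has made 66% of its change in bond order. Over the whole set, the three forming and breaking bonds have made 45% of their change in bond order on average, with a synchronicity of 0.77 at the transition state. The blind forecast that the transition state would be central holds: this is a central transition state. Comparing the bonds at that point, B9-O7 is further along than C5-C2 at the transition state, and B9-O7 is further along than C6-B9 at the transition state. Charge passes between the molecules as well: partner B has given up 0.05 e of charge at the transition state, and partner A has taken up 0.05 e of charge at the transition state.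

Now the energy. Barriers are counted from the separated molecules; unless something else is named they are given in enthalpy, in the gas phase, at ωB97M-V/def2-TZVP//B3LYP-D3(BJ)/def2-SVP. Reshaping partner A costs 44.4 kcal/mol of electronic energy to distort partner A into its transition-state shape at B3LYP-D3(BJ)/def2-SVP in the gas phase. Partner B needs 13.8 kcal/mol of electronic energy to distort partner B into its transition-state shape at B3LYP-D3(BJ)/def2-SVP in the gas phase. The two distorted partners then meet with an electronic interaction energy of -55.1 kcal/mol between the two distorted partners at the transition state at B3LYP-D3(BJ)/def2-SVP in the gas phase. For the whole step the calculation gives a -34.4 kcal/mol reaction energy in enthalpy between the separate, relaxed molecules of the two sides at ωB97M-V/def2-TZVP//B3LYP-D3(BJ)/def2-SVP in the gas phase. The bare electronic picture has a barrier in electronic energy above the separated molecules at B3LYP-D3(BJ)/def2-SVP in the gas phase that comes to 3.2 kcal/mol. The answer to the question of height is a barrier in enthalpy above the separated molecules at ωB97M-V/def2-TZVP//B3LYP-D3(BJ)/def2-SVP in the gas phase that comes to 11.2 kcal/mol. The blind forecast of 15.0 kcal/mol for the barrier in enthalpy above the separated molecules at ωB97M-V/def2-TZVP//B3LYP-D3(BJ)/def2-SVP in the gas phase lies 3.8 kcal/mol over the calculated value.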